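Hydrogen member: `[CH:6]#[N+:8][O-:7].FC(F)(F)Oc1ccc([C:4]#[N:1])cc1>>FC(F)(F)Oc1ccc(-[c:4]2[o:7][n:8][cH:6][n:1]2)cc1`

Trifluoromethyl member: `FC(F)(F)[C:6]#[N+:8][O-:7].FC(F)(F)Oc1ccc([C:4]#[N:1])cc1>>FC(F)(F)Oc1ccc(-[c:4]2[o:7][n:8][c:6](C(F)(F)F)[n:1]2)cc1`

Taken from left to right as drawn, the one reaction is a 1,3-dipolar cycloaddition of a nitrile oxide to a cyano group and so is the other.

Both reactions use the same aryl nitrile: a benzene ring with a cyano group, C4 triple-bonded to N1, and a trifluoromethoxy group opposite it across the ring. That molecule stands on the left-hand side of the hydrogen member and of the trifluoromethyl member alike. Beside it on the left stands the nitrile oxide: C6 triple-bonded to N8, with N8 carrying a positive formal charge and bonded to O7, which carries a negative one. On the right-hand side of each reaction there is one molecule with no formal charges. Its new part is a five-membered ring, running C4, O7, N8, C6, N1 and back to C4, and the benzene ring is attached at C4. Two bonds form, the same in both members: C6-N1 and O7-C4. The right-hand side has no triple bond: those of C6-N8 and N1-C4 are gone, and each of these atom pairs stays linked inside the ring. The one change from member to member is the group on C6. The hydrogen member has a hydrogen there, the trifluoromethyl member a trifluoromethyl group, bonded through its carbon. On each side of each reaction that group sits directly on C6, one of the atoms whose bonds change. In the ring on the right, C6 stands between N8 and N1.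

What is compared throughout is the reaction energy at B3LYP-D3(BJ)/def2-SVP in the gas phase; for both members the reaction energy is taken between the separate, relaxed molecules of the two sides, right-hand side less left-hand side; the structures of reactants and products were optimised once, at B3LYP-D3(BJ)/def2-SVP, and their harmonic frequencies come from that level too; reaction energies are ranked with their signs, the more negative being the lower, and not ranked at 1.0 kcal/mol or less apart; the conditions behind a free energy are an ideal gas at 1 atm for each molecule, and 298.15 K; where two molecules become one, the free motion of two is traded for vibration in one, and the entropy so lost puts the reaction energy in free energy above the electronic one.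

The hydrogen member's reaction energy in electronic energy amounts to -57.7 kcal/mol, the trifluoromethyl member's to -60.8 kcal/mol: the trifluoromethyl member is lower in reaction energy by 3.1 kcal/mol.

In free energy, -39.9 kcal/mol is computed as the reaction energy of the hydrogen member, -41.6 kcal/mol as that of the trifluoromethyl member, so that the trifluoromethyl member lies 1.7 kcal/mol lower.

The difference, the trifluoromethyl member's reaction energy less the hydrogen member's, is what a formal exchange would cost or give: the trifluoromethyl member's reaction forwards together with the hydrogen member's backwards.

From electronic energy to free energy, +17.8 kcal/mol is the shift of the hydrogen member's reaction energy and +19.2 kcal/mol that of the trifluoromethyl member's; the difference reads -3.1 kcal/mol in electronic energy and -1.7 kcal/mol in free energy and so changes by 1.4 kcal/mol.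

Within the class (60 counted pairs from 45 reactions), by size, reaction energies shift by 17.7 kcal/mol in the median and differences change by 0.5 kcal/mol; eight in ten differences change by no more than 1.3 kcal/mol; 39 pairs can be ranked in electronic energy, and in free energy the ranking is unchanged in 31, reversed in none and lost, as too close, in 8; this pair is part of that count.

In the case of one more pair from this class, the difference in electronic energy is kept as the estimate in free energy, with 1.3 kcal/mol either way covering eight cases out of ten; the ranking is kept in 31 of 39 ranked pairs; single reaction energies are shifted at least twice as much, 17.7 kcal/mol against 0.5 kcal/mol in the median; whether the harmonic treatment is right in itself, these counts do not say.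

This pair's own difference changes by 1.4 kcal/mol between the two settings, outside the rule's 1.3 kcal/mol; the ranking is the same both times: the trifluoromethyl member lies lower in electronic energy and in free energy.

How often such an estimate holds was counted on some computed cases of the class; for further cases it may hold less often.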